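What do these two computed steps do to this molecule, and how high does each saddle point stand?

Let us begin with the drawing itself, `CN=C=NC(C)C`, or with labels `C[N:5]=[C:4]=[N:6][CH:1](C)C`. In the middle sits C4, a carbon with two double bonds and nothing else on it: one double bond to N5 and one to N6. N5 carries a methyl group. N6 carries C1, the central carbon of an isopropyl group. C1 holds two methyl groups and the hydrogen H1. The molecule is an open string of atoms without any ring, and C4 has no hydrogen of its own.

Which of several like atoms carries a label into the next step is our convention, no finding; otherwise an atom keeps its label throughout. From the first structure to the last, by the labels: C4-H1 and C1-N5 are there at the end and were not at the start; C1-H1 was there at the start and is not at the end.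

That leaves several things open. Which of these changes belongs to which step? What molecule is the product of the one step and the reactant of the other? How far has each bond come at its saddle point, and how high is each barrier?

Take the first step. In step 1 C4-H1 forms and C1-H1 breaks. Look at where these atoms sit in the reactant: H1 is on C1, C1 is on N6, and N6 is on C4. At the saddle point the reacting atoms C1, N6, C4 and H1 form a ring of four atoms.

The product is `C/N=C/N=C(C)C`, with labels `C/[N:5]=[CH:4]/[N:6]=[C:1](C)C`. Read it atom by atom. N5 has its methyl group and a double bond to C4. C4 carries the former H1 and is singly bonded to N6. N6 is doubly bonded to C1, and C1 holds its two methyl groups and no hydrogen. Set against the reactant, N6-C4 drops to a single bond and C1-N6 rises to a double bond. Where the reactant has two double bonds sharing one carbon, the product has two double bonds with a single bond between them. No ring has opened or closed in the drawn molecules.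

How far has each of these bonds come in the picture at the saddle point? For the distances, the optimised structure has 1.61 Å for C1-H1 and 1.33 Å for C4-H1 at the saddle point of step 1. A word on terms: by bond order is meant the Wiberg bond order in the IAO basis, by charge the IAO charge, at B3LYP-D3(BJ)/def2-SVP on the data set's geometries. On that scale the hydrogen shift shows a C1-H1 bond order of 0.31 at the saddle point of step 1 and a C4-H1 bond order of 0.51. For the two carbon-nitrogen bonds of the ring the calculation finds an N6-C4 bond order of 1.46 and a C1-N6 bond order of 1.15.

How high does this saddle point stand? An energy needs its conventions beforehand.

A barrier counts from the molecule before its step, optimised on its own, and stands, like every energy here, at B3LYP-D3/TZVP in the gas phase; all are electronic energies, without zero-point or thermal corrections. The RGD1 data set reports no path followed from any of these saddle points at a DFT level: it tied each to its reaction by a trained classifier; the energies, at B3LYP-D3/TZVP, are the set's; the bond orders and charges, at B3LYP-D3(BJ)/def2-SVP on its geometries, are ours. The data set lists step 1 in the opposite direction: there the side told here as the reactant is listed as the product, and the barrier told here is counted from the data set's own energies of the saddle point and of that side.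

With that said, the hydrogen shift has a barrier of 74.5 kcal/mol for step 1. Between its two sides stands a reaction energy of 1.4 kcal/mol for step 1. The way back has a reverse barrier of 73.1 kcal/mol for step 1.

Now the second step, with `C/[N:5]=[CH:4]/[N:6]=[C:1](C)C` as its reactant. In step 2 C1-N5 forms. In the reactant N5 and C1 are the outer atoms of the string N5, C4, N6, C1, and each has a double bond to its inner neighbour. A bond between the outer atoms closes the string to a ring. At the saddle point the reacting atoms form a ring of four atoms.

The product is `CN1C=NC1(C)C`, with labels `C[N:5]1[C:1](C)(C)[N:6]=[CH:4]1`. It holds a four-membered ring made of N5, C1, N6 and C4. N5 carries its methyl group and has single bonds to both ring carbons. C1 carries its two methyl groups and has single bonds to both nitrogens. The only double bond of the molecule lies between C4 and N6, and C4 carries the former H1. Set against the reactant of this step, C1-N6 drops to a single bond, C4-N5 drops to a single bond, and C4-N6 rises to a double bond.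

How far has the ring closed at the saddle point? The new bond shows a C1-N5 distance of 2.07 Å at the saddle point of step 2 and a C1-N5 bond order of 0.42. Around the rest of the ring stand a C1-N6 bond order of 1.28, a C4-N6 bond order of 1.47 and a C4-N5 bond order of 1.46. In energy, the ring closure comes out with a barrier of 34.8 kcal/mol for step 2. Its two sides are set apart by a reaction energy of 15.4 kcal/mol for step 2. For the ring opening, the calculation gives a reverse barrier of 19.4 kcal/mol for step 2.

What does the profile look like when the two steps are laid end to end?

Each step is an entry of its own in the data set; we have joined them: one entry's product is the next entry's reactant, and its energies in the two entries agree within 0.05 kcal/mol. Whether a molecule would take this road, the numbers do not say.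

As to the last structure, this chain ends 16.8 kcal/mol above the starting molecule. For the ring closure, the saddle point of step 2 lies 36.2 kcal/mol above the starting molecule: the product of step 1 lies 1.4 kcal/mol above the starting molecule, and step 2's barrier of 34.8 kcal/mol comes on top of that. Setting the two steps side by side, the largest barrier, 74.5 kcal/mol, is step 1's, and no rise to a later saddle point is larger: judged by electronic energy, step 1 is the slowest step of this chain. Finally, the saddle point of step 1, 74.5 kcal/mol above the starting molecule, is the highest point of this chain.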